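Look first at what hangs on the reacting atoms in `N#Cc1ccc([N+:2]#[C-:4])cc1.CO[c:9]1[n:3][n:8][c:6](OC)[n:7][n:5]1>>CO[C@:9]12[C:4](=[N:2]c3ccc(C#N)cc3)[C@:6](OC)([N:8]=[N:3]1)[N:7]=[N:5]2`. The two ring carbons C6 and C9 each carry a methoxy group. N3 and N5 flank C9, while N7 and N8 flank C6. The isocyanide carbon C4 is bound to N2, and N2 carries a benzene ring with a cyano group in the para position.

As drawn, from left to right, this step is a [4+1] cycloaddition of an isocyanide to a 1,2,4,5-tetrazine.

Two bonds form, C4-C9 and C4-C6. N5-N7 and N8-N3 rise to double bonds, and C4 ends with a double bond to N2.

The forecaster pictured C4 as a carbene-like centre that would attack C6 and C9 at once. The forecaster reasoned that the para cyano group would make C4 a weaker nucleophile and that the methoxy groups would blunt the pull of the ring. It expected both effects to raise the barrier. It thought the methoxy groups would stabilise C6 and C9 once those carbons were tetrahedral. The forecaster reasoned that two new carbon-carbon single bonds and a carbon-nitrogen double bond would more than repay the two weak ring pi bonds given up, mistakenly counting that double bond as a gain when it is what remains of the isocyanide's triple bond. The reaction should therefore run downhill in the forecaster's view.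

Now for the figures: unless something else is named, barriers are counted from the separated molecules and given in electronic energy, in the gas phase, at ωB97M-V/def2-TZVP//B3LYP-D3(BJ)/def2-SVP. The calculation finds a barrier of 21.8 kcal/mol at ωB97M-V/def2-TZVP//B3LYP-D3(BJ)/def2-SVP in the gas phase, in electronic energy, above the separated molecules. On the height of the climb, the blind forecast of 18.0 kcal/mol for the barrier in electronic energy above the separated molecules at ωB97M-V/def2-TZVP//B3LYP-D3(BJ)/def2-SVP in the gas phase turned out 3.8 kcal/mol too low.

First among the corrections comes a barrier of 22.2 kcal/mol at ωB97M-V/def2-TZVP//B3LYP-D3(BJ)/def2-SVP in the gas phase, in electronic energy with zero-point energy, above the separated molecules. Next stands a barrier of 22.0 kcal/mol at ωB97M-V/def2-TZVP//B3LYP-D3(BJ)/def2-SVP in the gas phase, in enthalpy, above the separated molecules.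

The next quantity is the one a chemist turns into a rate: the work it takes, at fixed temperature and pressure, to bring the starting molecules up to the saddle point. The plain harmonic treatment gives a barrier of 32.9 kcal/mol at ωB97M-V/def2-TZVP//B3LYP-D3(BJ)/def2-SVP in the gas phase, in free energy (harmonic, 1 atm), above the separated molecules. At B3LYP-D3(BJ)/def2-SVP in the gas phase, free energy (harmonic, 1 atm) in place of electronic energy raises the barrier, counted from the separated molecules, by 11.1 kcal/mol. A different handling of the low modes gives a barrier of 35.1 kcal/mol at ωB97M-V/def2-TZVP//B3LYP-D3(BJ)/def2-SVP in the gas phase, in free energy (low modes after Grimme, 1 atm), above the separated molecules. The other standard state gives a barrier of 31.0 kcal/mol at ωB97M-V/def2-TZVP//B3LYP-D3(BJ)/def2-SVP in the gas phase, in free energy (harmonic, 1 M), above the separated molecules. That standard state with the low-mode handling gives a barrier of 33.2 kcal/mol at ωB97M-V/def2-TZVP//B3LYP-D3(BJ)/def2-SVP in the gas phase, in free energy (low modes after Grimme, 1 M), above the separated molecules.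

That leaves where the step leads. The path shows a reaction energy of 8.1 kcal/mol at ωB97M-V/def2-TZVP//B3LYP-D3(BJ)/def2-SVP in the gas phase, in electronic energy, between the minima at the two ends of the path. The geometry method alone shows a reaction energy of 12.2 kcal/mol at B3LYP-D3(BJ)/def2-SVP in the gas phase, in electronic energy, between the minima at the two ends of the path. The two sides show a reaction energy of 1.1 kcal/mol at ωB97M-V/def2-TZVP//B3LYP-D3(BJ)/def2-SVP in the gas phase, in electronic energy, between the separate, relaxed molecules of the two sides. As for the balance of the two sides, the blind forecast of -22.0 kcal/mol for the reaction energy in electronic energy between the separate, relaxed molecules of the two sides at ωB97M-V/def2-TZVP//B3LYP-D3(BJ)/def2-SVP in the gas phase turned out 23.1 kcal/mol too low.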